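The ring of reacting atoms in `Cl[C:4]#[N+:3][O-:8].CO[C:2]1=[CH:1]CCCC1>>CO[C@:2]12CCCC[C@H:1]1[C:4](Cl)=[N:3][O:8]2` has five members at the saddle point: C4, N3 and O8 from the nitrile oxide, C1 and C2 from the alkene. The nitrile oxide `Cl[C:4]#[N+:3][O-:8]` runs from C4 through N3 to O8, with a chlorine on C4: C4 is triply bonded to N3, N3 bears a formal plus charge, and O8 bears a formal minus charge. The alkene `CO[C:2]1=[CH:1]CCCC1` is a ring of six carbons with one double bond, C1-C2. C2 carries a methoxy group and C1 carries one hydrogen, so the two ends of the double bond are different. Which end of the alkene meets which end of the nitrile oxide? In the product `CO[C@:2]12CCCC[C@H:1]1[C:4](Cl)=[N:3][O:8]2`, C4 is bonded to C1, the carbon with the hydrogen, and O8 is bonded to C2, the carbon with the methoxy group. C4-C1 and O8-C2 are the two new bonds, and both form in the same step. C4-N3 drops to a double bond, and C1-C2 drops to a single bond. N3 and O8 carry no formal charge in the product, and a new ring runs from C1 through C4, N3 and O8 to C2. The carbon ring stays whole and shares C1 and C2 with the new ring. C2 now bears two oxygens, the methoxy oxygen and O8, while C4 keeps its chlorine and C1 keeps its hydrogen.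

Each number in a solvent rests on single points at the gas-phase geometries, in electronic energy at B3LYP-D3(BJ)/def2-SVP, and is set against the gas phase; the barrier is counted from the complex of the two partners; up to 0.5 kcal/mol counts as about the same. The calculation finds a barrier of 8.1 kcal/mol in the gas phase for this step. The conductor-like model raises the barrier by 0.3 kcal/mol in acetonitrile and raises it by 0.2 kcal/mol in toluene: both count as about the same as in the gas phase. SMD leaves the barrier unchanged to the tenth of a kcal/mol in acetonitrile and raises it by 0.3 kcal/mol in toluene: both count as about the same as in the gas phase. Which of the two continuum models is used, the conductor-like one or SMD, moves the barrier by no more than 0.5 kcal/mol for either solvent. Charges are IAO charges. The labelled atoms are C4, N3 and O8 of the nitrile oxide and C1 and C2 of the alkene; C4-C1 and O8-C2 form, C4-N3 drops to a double bond, and C1-C2 drops to a single bond. Signs aside, the labelled atoms bear about as much charge at the transition state as at the reactant end of the path. Take 100 steps computed alike whose labelled atoms bear about as much charge, signs aside, at the transition state: acetonitrile in the conductor-like model lowers the barrier in 46 of them, leaves it about the same in 36 and raises it in 18; this step is among the 36 with about the same barrier; in SMD acetonitrile leaves this step's barrier about the same.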